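`C/[N:2]=[CH:6]/[N-:9][N+:5]#[C:4]c1ccccc1Cl`

The one bond that has to be made is C4-N2, and no bond is drawn as breaking in `C/[N:2]=[CH:6]/[N-:9][N+:5]#[C:4]c1ccccc1Cl>>C[n:2]1[cH:6][n:9][n:5][c:4]1-c1ccccc1Cl`. As drawn, from left to right, this step is a ring closure of an N-imidoyl nitrile imine to a 4H-1,2,4-triazole. N2 carries a methyl group and is double-bonded to C6, which carries one hydrogen. C4 carries the ortho-chlorophenyl group and is triple-bonded to N5. N9 bears the formal negative charge and N5 the formal positive charge. The chain N2, C6, N9, N5, C4 has its two ends joined in the product. That product holds a five-membered ring. The bonds C4-N5, C6-N2 and N9-C6 also stand to change. Bond orders are Wiberg bond orders in the IAO basis and charges are IAO charges, at B3LYP-D3(BJ)/def2-SVP. How close have N2 and C4 come at the saddle point, and how far has each of these bonds moved by then?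

Is the structure a genuine saddle point at all? The optimised geometry has a single imaginary frequency of 196i cm-1. The distance across the closing gap comes next: the calculation finds C4-N2 measuring 2.42 Å at the transition state. Set beside it stands C4-N2 measuring 1.38 Å at the product end of the path. What does the bond order say of the new bond? Here we have C4-N2 with a bond order of 0.21 at the transition state, and C4-N2 has covered 13% of the way to its product bond order. What of the other bonds? The same structure holds C4-N5 with a bond order of 2.19, C6-N2 with a bond order of 1.72 and N9-C6 with a bond order of 1.20. Where between reactant and product does this structure lie? This is an early transition state. Do the bonds change in a single sweep, or with a pause on the way? Along the path the bonds change in one stage.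

How high is the climb, and does the answer hang on the functional? The setting, unless another is named: electronic energy, ωB97M-V/def2-TZVP//B3LYP-D3(BJ)/def2-SVP, the gas phase, with a barrier measured from the minimum at the reactant end of the path. With the saddle point and the minima on both sides kept as optimised at B3LYP-D3(BJ)/def2-SVP, the barrier in electronic energy above the minimum at the reactant end of the path in the gas phase comes to 6.7 kcal/mol at B3LYP-D3(BJ)/def2-SVP, 7.2 kcal/mol at M06-2X/6-311+G(d,p), 6.7 kcal/mol at ωB97X-D/def2-SVP, 6.7 kcal/mol at ωB97X-D/def2-TZVP and 5.4 kcal/mol at ωB97M-V/def2-TZVP. Does a continuum medium move the barrier? In one test, going from the gas phase to the SMD (solvation model based on density) continuum model of acetonitrile at B3LYP-D3(BJ)/def2-SVP, in electronic energy, moves the barrier, counted from the reactant at its lowest located minimum, by 0.0 kcal/mol: the two values count as about the same. And where does the step end? The closed ring comes with a reaction energy that comes to -58.8 kcal/mol between the minima at the two ends of the path, in electronic energy at ωB97M-V/def2-TZVP//B3LYP-D3(BJ)/def2-SVP in the gas phase.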